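Start with what you can read off the two partners as drawn. In `COc1ccccc1[S:4]C` the sulfur S4 carries a methyl group and a benzene ring, and the ring carbon next to the one bearing sulfur holds a methoxy group. In `C[C:2](=[O:9])[O:3][OH:5]` the carbon C2 carries a methyl group and is doubly bonded to O9. C2 is also joined to O3, O3 is joined to O5, and O5 carries H5, so the reacting end of this partner is a chain of two oxygens capped by hydrogen.

Now compare the products, `COc1ccccc1[S@:4](C)=[O:5]` and `C[C:2]([OH:9])=[O:3]`. What has to happen? S4-O5 forms, and O5-O3 breaks. O5-H5 breaks as well, and H5-O9 forms. That makes two bonds that form and two that break. O3-C2 rises to a double bond and C2-O9 drops to a single bond, which swaps the roles of the two oxygens on C2. The methoxy group and the ring appear nowhere in the list of changing bonds. Three of the bonds that form or break meet at O5, so keep your eye on that atom.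

That leaves two questions for you. Where along the path does the transition state lie? And do these bonds change together, or one after the other?

Fix the terms for the walk: what follows is electronic energy at B3LYP-D3(BJ)/def2-SVP in the gas phase wherever nothing else is named, with each barrier counted from the complex of the two partners. Also, by bond order is meant the Wiberg bond order in the IAO basis, by charge the IAO charge.

Begin near the reactant end and look at the four bonds around O5 and H5. At 1% of the stretch of the path in which the bonds change the electronic energy at B3LYP-D3(BJ)/def2-SVP in the gas phase is 7.6 kcal/mol above the complex of the two partners, with S4-O5 at 2.60 Å (bond order 0.06), H5-O9 at 1.86 Å (0.07), O5-H5 at 0.99 Å (0.76), O5-O3 at 1.45 Å (0.92).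

Now go to the top of the climb. Where is it? The transition state comes at 44% of the stretch of the path in which the bonds change, and judged by how far the bond changes have come, the transition state is early. How high is it? The calculation finds a barrier in electronic energy above the complex of the two partners at B3LYP-D3(BJ)/def2-SVP in the gas phase that comes to 15.7 kcal/mol. Right beside it stands a barrier in electronic energy above the complex of the two partners at ωB97M-V/def2-TZVP//B3LYP-D3(BJ)/def2-SVP in the gas phase that comes to 21.8 kcal/mol.

What does the saddle point look like, bond against bond? At the transition state, O5-O3 is further along than O5-H5, and at the transition state, O5-H5 is less advanced than S4-O5. Turn to the new bond to hydrogen: at the transition state, H5-O9 is less advanced than O5-O3.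

Move on toward the product end and look at the same four bonds again. At 50% of the stretch of the path in which the bonds change the electronic energy at B3LYP-D3(BJ)/def2-SVP in the gas phase is 15.4 kcal/mol above the complex of the two partners, with S4-O5 at 2.05 Å (bond order 0.53), H5-O9 at 1.71 Å (0.13), O5-H5 at 1.01 Å (0.73), O5-O3 at 1.93 Å (0.40).

So, together or one after the other? The path has a single stage. Within it, along the path O5-O3 changes before O5-H5, and along the path S4-O5 changes before O5-H5. And what about the two bonds to H5? Along the path H5-O9 and O5-H5 change together.

Where does each bond reach the midpoint of its change? Take the two bonds on the oxygen first: O5-O3 reaches half of its change at 43% of the stretch of the path in which the bonds change, and S4-O5 reaches half of its change at 54% of that stretch. Then take the hydrogen: H5-O9 reaches half of its change at 90% of that stretch, and O5-H5 reaches half of its change at 91% of that stretch.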